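Reading `C[Se:8]CC#N.Clc1ccc([C:3](=[O:1])[O:5][OH:9])cc1>>C[Se@:8](CC#N)=[O:9].Clc1ccc([C:3]([OH:1])=[O:5])cc1`, the bonds to make are Se8-O9 and H9-O1, and the bonds to break are O9-H9 and O9-O5. The step drawn here, read from left to right, is an oxidation of a selenide to the selenoxide by a peracid. Partner A is `C[Se:8]CC#N`, which bears Se8, and partner B is `[O:1]=[C:3]([O:5][OH:9])c1ccc(Cl)cc1`, which bears O1, C3, O5, H9 and O9.

Look at what surrounds the reacting atoms. Se8 holds a methyl group and a methylene that carries the cyano group. O9 is the outer oxygen of the peroxy unit, bonded to O5 on one side and H9 on the other. C3 carries O1 and O5 and is attached to a benzene ring with a chlorine on the opposite corner. So O9 has to leave O5 for Se8, and H9 has to leave O9 for O1. On the acid side, C3-O1 drops to a single bond and O5-C3 rises to a double bond.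

That leaves two things to settle at the bench chemist's drawing board. Which partner supplies the electrons? And while O9 is passing from O5 to Se8, where is H9?

Start with the electrons. Among the frontier orbitals, the gap from the HOMO of partner A to the LUMO of partner B at B3LYP-D3(BJ)/def2-SVP, 4.3 eV, is smaller than the gap from the HOMO of partner B to the LUMO of partner A at B3LYP-D3(BJ)/def2-SVP, 6.6 eV. The charges are IAO charges and the bond orders are of Wiberg's kind, in the IAO basis, at B3LYP-D3(BJ)/def2-SVP. In the calculation, partner A has given up 0.42 e of charge at the transition state.

Now the saddle point, which has a single imaginary frequency of 278i cm-1. The optimised structure there shows lengths of 2.25 Å for Se8-O9 and 1.67 Å for H9-O1 and 1.01 Å for O9-H9 and 1.80 Å for O9-O5 at the transition state. Partner B starts out with O9-O5 measuring 1.43 Å at the reactant end of the path and O9-H9 measuring 0.99 Å.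

How far has each bond come at this point? On the heavy-atom side, Se8-O9 has made 36% of its change in bond order at the transition state, and O9-O5 has made 45% of its change in bond order. On the hydrogen side, H9-O1 has made 15% of its change in bond order, and O9-H9 has made 7% of its change in bond order. Of the two new bonds, which has the greater bond order here? The answer is plain: the bond order of H9-O1 at the transition state, 0.14, is smaller than that of Se8-O9, 0.43. Averaged over the whole set, the four forming and breaking bonds have made 26% of their change in bond order on average at the transition state, and the transition state is early.

So where is H9 while the oxygen moves? Along the path O9-O5 changes before O9-H9, and along the path H9-O1 and O9-H9 change together. Is there an intermediate to plan around? In the calculation, along the path the bonds change in one stage.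

What remains is the energy, starting with how high the climb is. The level is ωB97M-V/def2-TZVP//B3LYP-D3(BJ)/def2-SVP in the gas phase and the energies are given in free energy (low modes after Grimme, 1 M), unless something else is named; a barrier is counted from the separated molecules. The calculation finds a 24.5 kcal/mol barrier at ωB97M-V/def2-TZVP//B3LYP-D3(BJ)/def2-SVP in the gas phase, in free energy (low modes after Grimme, 1 M), above the separated molecules for this step. And where does the step end? Its balance comes to a reaction energy of -30.1 kcal/mol at ωB97M-V/def2-TZVP//B3LYP-D3(BJ)/def2-SVP in the gas phase, in free energy (low modes after Grimme, 1 M), between the separate, relaxed molecules of the two sides.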